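In the reaction `C/[C:4](=[CH:2]/[C:7](C(F)(F)F)=[O:8])[O:1][C:9](=O)CC#N>>C[C:4](/[CH:2]=[C:7](/C(F)(F)F)[O:8][C:9](=O)CC#N)=[O:1]`, the reactant carries a methyl group on C4 and a trifluoromethyl group on C7. C2 bears one hydrogen and stands between these two carbons, joined to C4 by a double bond and to C7 by a single bond as drawn. O8 is the carbonyl oxygen on C7. O1 is the single-bonded oxygen on C4, and it links C4 to C9, the carbonyl carbon of a cyanoacetyl group. C9 holds its own carbonyl oxygen and a methylene carbon, and that methylene carbon bears the cyano group. The chain of O1, C4, C2, C7 and O8 thus has an oxygen at each end, and C9 is bonded to one of these two oxygens.

Setting the two sides of the reaction against each other shows where C9 goes: the cyanoacetyl group stands on O1 in the reactant and on O8 in the product. O8-C9 forms and O1-C9 breaks, so one bond forms and one breaks, both at C9. The chain rearranges its bonds to match. C4-O1 rises to a double bond, and O8-C7 drops to a single bond. C7-C2 rises to a double bond, and C2-C4 drops to a single bond. In the product, C4 is a ketone carbon bearing the methyl group, and O8 links C7 to the cyanoacetyl group. The methyl, trifluoromethyl and cyano groups keep their bonds, neither side bears a formal charge, and the two sides are isomers. What remains to ask is how high the barrier to this transfer stands.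

Each number in a solvent rests on single points at the gas-phase geometries, in electronic energy at B3LYP-D3(BJ)/def2-SVP, and is set against the gas phase; the barrier is counted from the minimum at the reactant end of the path; up to 0.5 kcal/mol counts as about the same. In the calculation, the transfer of C9 between O1 and O8 has a barrier of 12.3 kcal/mol in the gas phase. For acetonitrile, the conductor-like model lowers the barrier by 0.2 kcal/mol; SMD lowers it by 0.3 kcal/mol: both count as about the same as in the gas phase. For toluene, the conductor-like model lowers the barrier by 0.1 kcal/mol; SMD lowers it by 0.2 kcal/mol: both count as about the same as in the gas phase. Between the two solvents in the conductor-like model the barrier differs by 0.1 kcal/mol, which counts as about the same. Charges are IAO charges. The labelled atoms are O1 and O8 at the ends of the chain, its carbons C2, C4 and C7, and the carbonyl carbon C9 of the cyanoacetyl group; at them O8-C9 forms, O1-C9 breaks, C4-O1 and C7-C2 rise to double bonds, and O8-C7 and C2-C4 drop to single bonds. The labelled atoms bear about as much charge, whatever its sign, at the transition state as at the reactant end of the path. Take 100 steps computed alike whose labelled atoms bear about as much charge, signs aside, at the transition state: acetonitrile in the conductor-like model lowers the barrier in 48 of them, leaves it about the same in 35 and raises it in 17; this step is among the 35 with about the same barrier; in SMD acetonitrile leaves this step's barrier about the same.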